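Start with what you can read off the drawing: `CC[C:9]#[N+:3][O-:4].N#C[C:8]#[C:5]C#N>>CC[c:9]1[n:3][o:4][c:5](C#N)[c:8]1C#N`. What sits on the reacting atoms? On the left, C9 carries an ethyl group and is joined by a triple bond to N3, which is bonded to O4; N3 bears the formal plus charge and O4 the formal minus charge. In the second molecule, C8 and C5 are joined by a triple bond, and each of these two atoms carries a cyano group. On the right, C9, N3, O4, C5 and C8 stand in one ring of five atoms, with the ethyl group on C9 and a cyano group on each of C5 and C8.

As drawn, from left to right, this step is a 1,3-dipolar cycloaddition of a nitrile oxide to an alkyne. Which bonds must form? Two of them: C9-C8 forms and O4-C5 forms. At the saddle point, the reacting atoms form a ring of five atoms. That saddle point and the minima on both sides were optimised at B3LYP-D3(BJ)/def2-SVP, and every energy below belongs to those structures.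

Now you have three open questions. How high is the saddle point above the separated molecules? What is the energy of the whole step? And how far do these numbers differ from level to level?

Unless something else is named, barriers are counted from the separated molecules and given in electronic energy, in the gas phase, at B3LYP-D3(BJ)/def2-SVP. The calculation finds a barrier that comes to 5.9 kcal/mol in electronic energy above the separated molecules at B3LYP-D3(BJ)/def2-SVP in the gas phase. Between the two sides of the drawing, you have a reaction energy of -75.8 kcal/mol in electronic energy between the separate, relaxed molecules of the two sides at B3LYP-D3(BJ)/def2-SVP in the gas phase.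

Which level comes next? Take M06-2X/def2-TZVP, a single point on those optimised structures. This single point yields a barrier that comes to 11.5 kcal/mol in electronic energy above the separated molecules at M06-2X/def2-TZVP//B3LYP-D3(BJ)/def2-SVP in the gas phase. For the step as a whole, you get a reaction energy of -77.8 kcal/mol in electronic energy between the separate, relaxed molecules of the two sides at M06-2X/def2-TZVP//B3LYP-D3(BJ)/def2-SVP in the gas phase. What is the shift? Set against B3LYP-D3(BJ)/def2-SVP, M06-2X/def2-TZVP//B3LYP-D3(BJ)/def2-SVP raises the barrier, counted from the separated molecules, by 5.6 kcal/mol; both barriers are in electronic energy in the gas phase.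

Now put the same questions to ωB97M-V/def2-TZVP, again as a single point on those structures. Here you find a barrier that comes to 8.5 kcal/mol in electronic energy above the separated molecules at ωB97M-V/def2-TZVP//B3LYP-D3(BJ)/def2-SVP in the gas phase. For the step as a whole, the calculation has a reaction energy of -83.8 kcal/mol in electronic energy between the separate, relaxed molecules of the two sides at ωB97M-V/def2-TZVP//B3LYP-D3(BJ)/def2-SVP in the gas phase. And the shift this time? Set against B3LYP-D3(BJ)/def2-SVP, ωB97M-V/def2-TZVP//B3LYP-D3(BJ)/def2-SVP raises the barrier, counted from the separated molecules, by 2.6 kcal/mol; both barriers are in electronic energy in the gas phase.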